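Five atoms make up the ring in which the bonds change, three nitrogens from one molecule and two carbons from the other: `C[N:5]=[N+:4]=[N-:7].CN(C)[CH:3]=[CH2:2]>>CN(C)[C@H:3]1[N:7]=[N:4][N:5](C)[CH2:2]1`. The nitrogen molecule is methyl azide, a chain of three nitrogens. N5 at one end carries the methyl group, N4 in the middle carries the formal positive charge, and N7 at the other end carries the formal negative charge and no substituent. The carbon molecule is a small alkene with a dimethylamino group on it. That group sits on C3, which also has one hydrogen, and C2 is the bare methylene end of the double bond. The new bond N5-C2 forms at the methylene end, and the new bond N7-C3 forms at the carbon with the amino group. The C2-C3 double bond drops to a single bond, and N5-N4 drops to a single bond. The product is a neutral five-membered ring in which C3 now bears N7 beside its dimethylamino group and N5 bears C2 beside its methyl group.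

For this reaction's class there is a card (a summary in numbers, counted over reactions of one class), made from 33 reactions that we computed ourselves; as drawn, each is a 1,3-dipolar cycloaddition of an azide to an alkene; these reactions all pair an azide with a monosubstituted alkene; for each the path counted is the one that bonds the substituted carbon of the alkene to the terminal nitrogen of the azide. The setting: electronic energy, ωB97M-V/def2-TZVP//B3LYP-D3(BJ)/def2-SVP, the gas phase; a barrier is measured from the separated molecules. Eight of ten barriers of the card lie between 16.0 kcal/mol and 23.8 kcal/mol; the median is 18.4 kcal/mol. For a member left out, the estimate by the others' median lies 2.7 kcal/mol from its calculated barrier on the mean; it comes within two kcal/mol for 45% of the members. Left out in its turn, this reaction is given 18.4 kcal/mol. 23.8 kcal/mol is the barrier from this reaction's own calculation. That lies at the upper edge of the span of the card's middle eight tenths, within 0.1 kcal/mol of that end. The estimate is 5.4 kcal/mol too low; this miss is larger than the card's mean error, 2.7 kcal/mol. At the saddle point, eight of ten of the card's reactions show N5-C2 at 2.03 Å to 2.17 Å; estimate 2.11 Å, calculation 2.06 Å; eight of ten of the card's reactions show N7-C3 at 2.13 Å to 2.25 Å; estimate 2.19 Å, calculation 2.25 Å. Which of the two forming bonds is the longer, the estimate has right: N7-C3.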